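`[CH:9]#[N+:6][NH-:7].CC(=O)O[CH:4]=[CH2:5]`

The bonds change in a ring of five reacting atoms at the saddle point, C9, N6, N7, C4 and C5, of this reaction: `[CH:9]#[N+:6][NH-:7].CC(=O)O[CH:4]=[CH2:5]>>CC(=O)O[C@@H:4]1[NH:7][N:6]=[CH:9][CH2:5]1`. The step drawn here, read from left to right, is a 1,3-dipolar cycloaddition of a nitrile imine to an alkene.

The nitrile imine `[CH:9]#[N+:6][NH-:7]` is a chain of three heavy atoms. C9 is a carbon with one hydrogen, joined by a triple bond to N6. N6 carries a formal positive charge and is joined by a single bond to N7, which carries a formal negative charge and one hydrogen. The chain has no substituent beyond these two hydrogens.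

The alkene `[CH2:5]=[CH:4]OC(C)=O` is vinyl acetate, with its double bond between C4 and C5. C5 is a methylene end with two hydrogens. C4 bears one hydrogen and the single-bonded oxygen of the acetate group.

Two bonds form, and each joins one end of the chain to one end of the alkene. C9-C5 forms between the carbon of the nitrile imine and the methylene end. N7-C4 forms between the nitrogen with the hydrogen and the carbon with the acetate oxygen. C9-N6, a triple bond in the nitrile imine, is a double bond in the product. C5-C4 drops to a single bond. N6-N7 is drawn as a single bond on both sides of the arrow. No bond breaks as drawn, and the acetate group stays on C4.

The product `CC(=O)O[C@H:4]1[CH2:5][CH:9]=[N:6][NH:7]1` is an uncharged five-membered ring of two nitrogens and three carbons. In it, C4 is a stereocentre bearing the acetate oxygen and one hydrogen, N7 bears its hydrogen, C9 bears its hydrogen and C5 is a ring methylene.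

B3LYP-D3(BJ)/def2-SVP for energies, geometries and harmonic frequencies alike, ideal gases at 298.15 K and 1 atm each; in this class two molecules meet at the saddle point, and barriers count from the separated molecules. A Gibbs free energy of activation adds to the electronic barrier the changes in zero-point energy, thermal enthalpy and, times minus the temperature, entropy. 4.2 kcal/mol in electronic energy, 16.7 kcal/mol in free energy: a correction of +12.5 kcal/mol. By itself the entropy term is +11.8 kcal/mol: two molecules that moved freely are one unit at the saddle point, and that motion is now vibration. 176 reactions of the class are counted: their median correction is +13.2 kcal/mol, and four of five run from +12.5 kcal/mol to +14.3 kcal/mol; here it lies at the lower end of that range. A margin of 1.1 kcal/mol around the electronic barrier plus 13.2 kcal/mol took in at least four in five of these reactions: keep it for a further reaction. For this reaction the sum is 17.4 kcal/mol, the computed barrier 16.7 kcal/mol: a gap of 0.7 kcal/mol, inside the margin.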